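Student: In `[H]/N=C(/C)OC(=C)O`, how does the molecule come apart into `[H]/N=C(/C)O` and `C=C=O`, and what does that cost?

Tutor: Let us begin with what the drawing shows, using the labelled form `[H]/N=[C:7](/C)[O:4][C:6](=C)[OH:2]`. C7 is the carbon of an imine unit. It carries a double bond to nitrogen, a methyl group, and the bridging oxygen O4. O4 links C7 to C6. C6 in turn bears a terminal methylene group through a double bond, and the hydroxyl oxygen O2. So two oxygens sit on C6, and only one of them, O4, reaches C7.

Now compare with the products, `[H]/N=[C:7](/C)[OH:2]` and `C=[C:6]=[O:4]`. The hydroxyl oxygen O2 ends up on C7, which means that C7-O2 forms. The bridge is given up at its imine side, where C7-O4 breaks. O2 leaves its old carbon, where C6-O2 breaks. O4 stays with C6, and C6-O4 rises to a double bond, giving the cumulated unit of the second product. The hydrogen on O2 travels with its oxygen. The reacting atoms C7, O4, C6 and O2 form a ring of four atoms at the transition state.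

That leaves several things open. Which of these bonds changes ahead of the others, or do they go hand in hand? Where on the path does the transition state lie? How high is the climb?

Two conventions are needed for the walk along the path. On energies, what follows is electronic energy at B3LYP-D3(BJ)/def2-SVP in the gas phase wherever nothing else is named, with each barrier counted from the minimum at the reactant end of the path. On bonding, by bond order is meant the Wiberg bond order in the IAO basis.

Look at the bridge C7-O4 beside the contact between C7 and O2, with C6-O2 as the third thing to watch. The calculation finds that at 25% of the stretch of the path in which the bonds change the electronic energy at B3LYP-D3(BJ)/def2-SVP in the gas phase is 36.2 kcal/mol above the minimum at the reactant end of the path, with C7-O2 at 2.11 Å (bond order 0.11), C7-O4 at 1.83 Å (0.57), C6-O2 at 1.39 Å (0.96).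

As for the sequence of the two bonds at C7, along the path C7-O2 lags behind C7-O4. For the two bonds that are given up, along the path C6-O2 lags behind C7-O4.

Where is the top? In the computed path, the transition state comes at 52% of the stretch of the path in which the bonds change, and judged by how far the bond changes have come, the transition state is central. The climb to that point comes out as a 51.8 kcal/mol barrier in electronic energy above the minimum at the reactant end of the path at B3LYP-D3(BJ)/def2-SVP in the gas phase. A single-point energy on the same geometries yields a 52.3 kcal/mol barrier in electronic energy above the minimum at the reactant end of the path at ωB97M-V/def2-TZVP//B3LYP-D3(BJ)/def2-SVP in the gas phase.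

What remains is the product end. There the thing to look at is the distance between the two fragments, read from C7-O4 and C6-O2, and the state of the bond that now holds O2 on C7. Close to the end of the walk, at 98% of the stretch of the path in which the bonds change the electronic energy at B3LYP-D3(BJ)/def2-SVP in the gas phase is 17.9 kcal/mol above the minimum at the reactant end of the path, with C7-O2 at 1.39 Å (bond order 0.98), C7-O4 at 2.51 Å (0.01), C6-O2 at 2.20 Å (0.09).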